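`CC(=O)Oc1cccc([C:9]#[N+:4][S-:2])c1.N#C[C:1]#[C:6]C#N`

C9-C1 and S2-C6 are the two bonds that have to form in `CC(=O)Oc1cccc([C:9]#[N+:4][S-:2])c1.N#C[C:1]#[C:6]C#N>>CC(=O)Oc1cccc(-[c:9]2[n:4][s:2][c:6](C#N)[c:1]2C#N)c1`. As drawn, from left to right, this step is a 1,3-dipolar cycloaddition of a nitrile sulfide to an alkyne. Partner A is `CC(=O)Oc1cccc([C:9]#[N+:4][S-:2])c1`, which bears S2, N4 and C9, and partner B is `N#C[C:1]#[C:6]C#N`, which bears C1 and C6. C1 and C6 each carry a cyano group, and C9 carries a benzene ring with an ester group on it. Nothing in the drawing breaks outright. C9-N4 and C1-C6 are triple bonds on the left and stand as ring bonds on the right. The product ring has five members, with sulfur and nitrogen side by side. Do the two new bonds build in one motion or one at a time? Which partner hands charge to the other, and what does the change of shape cost each of them?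

The bond orders are of Wiberg's kind, in the IAO basis and the charges are IAO charges, at B3LYP-D3(BJ)/def2-SVP. The transition state has C9-C1 at 2.44 Å and S2-C6 at 2.48 Å at the transition state. Ring closure gives a C9-C1 distance of 1.45 Å at the product end of the path and an S2-C6 distance of 1.73 Å. How far has each new bond come at the saddle point? C9-C1 stands at 15% of its change in bond order at the transition state, and S2-C6 stands at 25% of its change in bond order. What remains of the two drawn triple bonds at this point? The optimised structure has C9-N4 with a bond order of 2.21 and C1-C6 with a bond order of 2.25. Where between reactants and product does this point lie? The two forming bonds have made 20% of their change in bond order on average, and the transition state is early. How do the two new bonds relate along the whole path? Along the path S2-C6 and C9-C1 change together, and along the path the bonds change in one stage; the calculation assigns a synchronicity of 0.75 at the transition state.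

Now the direction of charge flow. Partner A has given up 0.29 e of charge at the transition state, and partner B has taken up 0.29 e of charge at the transition state. The sulfur end of the dipole carries -0.07 e on S2 at the reactant end of the path and 0.15 e on S2 at the transition state. Its carbon partner C6 carries 0.02 e on C6 at the reactant end of the path and -0.04 e on C6 at the transition state.

What does bending the two partners cost? Barriers are counted from the complex of the two partners; unless something else is named they are given in electronic energy, in the gas phase, at ωB97M-V/def2-TZVP//B3LYP-D3(BJ)/def2-SVP. The electronic distortion energy of partner A at B3LYP-D3(BJ)/def2-SVP in the gas phase, 10.9 kcal/mol, is smaller than that of partner B, 13.1 kcal/mol. Against this cost stands an electronic interaction energy of -23.0 kcal/mol between the two distorted partners at the transition state at B3LYP-D3(BJ)/def2-SVP in the gas phase. How high is the climb, and where does the step end? The calculation gives an 8.5 kcal/mol barrier in electronic energy above the complex of the two partners at ωB97M-V/def2-TZVP//B3LYP-D3(BJ)/def2-SVP in the gas phase. The step closes with a reaction energy in electronic energy between the minima at the two ends of the path at ωB97M-V/def2-TZVP//B3LYP-D3(BJ)/def2-SVP in the gas phase that comes to -84.0 kcal/mol.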